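Which bonds are made and which are broken in `C/[N:8]=[C:5](\C)[O:6][c:7]1ccc(C(=O)C(F)(F)F)cc1>>C[N:8]([C:5](C)=[O:6])[c:7]1ccc(C(=O)C(F)(F)F)cc1`?

C7-N8 has to be made and C7-O6 has to be broken. As drawn, from left to right, this step is a Chapman rearrangement.

Let us read the reactant from the structure. C5 is the carbon of an imidate: it carries a methyl group, a double bond to N8 and a single bond to O6. N8 has two neighbours, C5 and its own methyl group. O6 bridges C5 and C7. C7 belongs to a benzene ring of six carbons; it has two ring neighbours, and O6 is its one substituent. The ring carbon para to C7 carries a trifluoroacetyl group, a ketone carbonyl joined to a trifluoromethyl group. Neither that group nor the two methyl groups has a bond on the list of changes, and the ring stays intact from one side of the arrow to the other.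

The change is confined to four atoms: O6, C5, N8 and C7. Both sides of the arrow are neutral molecules with the same atoms, so reactant and product are isomers, and no hydrogen changes place. One molecule goes in and one comes out.

The product is a tertiary amide. The aryl group now stands on N8, which bears three carbons: C5, C7 and its methyl group. O6-C5 rises to a double bond, and C5-N8 drops to a single bond. O6 is now a carbonyl oxygen bound to C5 alone, and C5 bears that oxygen, N8 and its methyl group.

Barriers from the reactant at its lowest located minimum, in electronic energy, in the gas phase, on geometries optimised at B3LYP-D3(BJ)/def2-SVP. From B3LYP-D3(BJ)/def2-SVP to B3LYP-D3(BJ)/def2-TZVP this step's barrier goes from 34.4 kcal/mol to 34.1 kcal/mol: by -0.3 kcal/mol. Eight of ten of the 102 steps of its class computed alike show a move between -1.8 kcal/mol and +0.1 kcal/mol, with a median of -0.5 kcal/mol: this step lies inside that span. A small median move, -0.5 kcal/mol: on a next step of this class computed alike allow for 1.3 kcal/mol around the barrier at B3LYP-D3(BJ)/def2-SVP with the median added: so near the sum came to the barrier at B3LYP-D3(BJ)/def2-TZVP in eight of ten or more of these steps. For this step too the sum came within the allowance: 33.9 kcal/mol, 0.2 kcal/mol from its barrier at B3LYP-D3(BJ)/def2-TZVP.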